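`[OH+]=C([CH:8]=[CH2:5])/[CH:6]=[CH:2]/[Br:1]`

The forecaster pictured the ring-closing electrocyclization of a protonated divinyl ketone, with the termini C5 and C2 turning toward each other. What can the drawings themselves settle? The reactant `[CH2:5]=[CH:8]C(=[OH+])/[CH:6]=[CH:2]/[Br:1]` is an open chain, with bromine on C2 at one end and a bare methylene C5 at the other. The product `OC1=[CH:6][C@@H:2]([Br:1])[CH2:5][CH+:8]1` is a five-membered ring. As drawn, C5-C2 forms, the bond from the carbonyl carbon to C6 rises to a double bond, and C5-C8, C6-C2 and the carbon-oxygen bond each drop to a single bond. That is bookkeeping. It gives no height for the barrier, no distance at the top and no place for the saddle point on the path, and all three had to be reasoned out.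

The forecaster reasoned that the five-carbon chain would carry the positive charge once the oxygen was protonated. It concluded from that delocalized charge what height the barrier should have. The hydroxy group on the central carbon was expected to make the product cation tolerable, so the closure should be clearly exothermic. That exothermicity should hold the transition state back along the forming bond. The forecaster reasoned that bromine should pull the other way, because its lone-pair donation to C2 would be lost once C2 became tetrahedral. That loss should also add to the barrier. The separation of C5 and C2 at the transition state was expected to lie between a single bond and van der Waals contact. The forecaster judged that the two opposing pulls would place the transition state roughly midway.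

Now the tests, one at a time. Does the path stop anywhere on its way? The path has a single stage.

One thing has to be fixed before any energy can mean anything: barriers are counted from the reactant at its lowest located minimum; unless something else is named they are given in free energy (harmonic, 1 atm), in the gas phase, at ωB97M-V/def2-TZVP//B3LYP-D3(BJ)/def2-SVP.

What separates the two ends of the step? The calculation assigns the closure a reaction energy of 4.8 kcal/mol in free energy (harmonic, 1 atm) between the separate, relaxed molecules of the two sides at ωB97M-V/def2-TZVP//B3LYP-D3(BJ)/def2-SVP in the gas phase.

How high is the pass between them, and how much does that answer depend on the method? With the saddle point and the minima on both sides kept as optimised at B3LYP-D3(BJ)/def2-SVP, the barrier in free energy (harmonic, 1 atm) above the reactant at its lowest located minimum in the gas phase comes to 25.1 kcal/mol at B3LYP-D3(BJ)/def2-SVP, 25.3 kcal/mol at B3LYP/6-31G(d), 23.5 kcal/mol at M06-2X/def2-TZVP, 23.3 kcal/mol at ωB97X-D/def2-TZVP and 22.3 kcal/mol at ωB97M-V/def2-TZVP. The blind forecast of 16.0 kcal/mol for the barrier in free energy (harmonic, 1 atm) above the reactant at its lowest located minimum at ωB97M-V/def2-TZVP//B3LYP-D3(BJ)/def2-SVP in the gas phase was 6.3 kcal/mol too low.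

What does a surrounding medium do to the climb? Going from the gas phase to the SMD (solvation model based on density) continuum model of toluene at B3LYP-D3(BJ)/def2-SVP, in electronic energy, lowers the barrier, counted from the reactant at its lowest located minimum, by 2.9 kcal/mol. A second medium comes next: going from the gas phase to the SMD (solvation model based on density) continuum model of acetonitrile at B3LYP-D3(BJ)/def2-SVP, in electronic energy, lowers the barrier, counted from the reactant at its lowest located minimum, by 4.7 kcal/mol.

Then the geometry. How close do the two termini have to come? The calculation has C5-C2 measuring 1.53 Å at the product end of the path and C5-C2 measuring 2.02 Å at the transition state. The forecast of 2.15 Å for C5-C2 was 0.13 Å too long, which counts as a hit.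

A distance for one bond still leaves the others unexamined, and comparing them requires a common measure: charges are IAO charges and bond orders are Wiberg bond orders in the IAO basis, at B3LYP-D3(BJ)/def2-SVP. The computed saddle point carries a bond order of 0.49 for C5-C2 at the transition state, a bond order of 1.42 for C5-C8 and a bond order of 1.31 for C6-C2. The bond to bromine is drawn single on both sides, but its computed order also changes, and it comes in with a bond order of 1.11 for C2-Br1. How far has the new bond come? C5-C2 has made 48% of its change in bond order. On the place of the saddle point along the path, the blind forecast that the transition state would be central holds: the saddle point is central.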